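Reacting atoms and what sits on them, straight from the drawing: `Cl[C:8]#[N+:7][O-:1].C[C:6](C)=[CH:3]c1ccccc1>>C[C:6]1(C)[O:1][N:7]=[C:8](Cl)[C@@H:3]1c1ccccc1`. On the left, the nitrile oxide `[O-:1][N+:7]#[C:8]Cl` has a chlorine on C8; C8 is triple-bonded to N7, which carries the formal plus charge, and O1 on N7 carries the formal minus. In the alkene `C[C:6](C)=[CH:3]c1ccccc1`, C6 bears two methyl groups and C3 bears one hydrogen and a phenyl ring. As drawn, from left to right, this step is a 1,3-dipolar cycloaddition of a nitrile oxide to an alkene. The right side is a single neutral molecule, `C[C:6]1(C)[O:1][N:7]=[C:8](Cl)[C@@H:3]1c1ccccc1`, with no formal charges left. It holds a five-membered ring of three carbons, one nitrogen and one oxygen, with the nitrogen and oxygen adjacent. Two bonds are new: C8-C3 forms and O1-C6 forms. No bond is gone outright. C8-N7 is drawn triple on the left and double on the right, and C3-C6 drops to a single bond. In the product C6 carries O1, C3 and the two methyl groups, and C3 is a stereocentre, drawn as one configuration. Reaction energies are differences between the separate, relaxed molecules of the two sides; one set of geometries, optimised at B3LYP-D3(BJ)/def2-SVP, serves both levels; the energies are electronic, in the gas phase. This step's reaction energy is -58.3 kcal/mol at M06-2X/def2-TZVP and -63.7 kcal/mol at ωB97M-V/def2-TZVP; the shift is -5.4 kcal/mol. For this class (1,539 counted steps), the shift has a median of -4.3 kcal/mol, eight of ten from -5.1 kcal/mol to -3.3 kcal/mol; this step is among those counted and lies under that span. With a further step of this class in hand, its reaction energy at M06-2X/def2-TZVP less 4.3 kcal/mol stands for the one at ωB97M-V/def2-TZVP; the margin is 1.0 kcal/mol, that span's farthest reach from its median; what the margin covers is the shift's spread among the counted steps, not the error of either level. Applied to this step, the rule turns -58.3 kcal/mol into -62.6 kcal/mol (less 4.3 kcal/mol), where ωB97M-V/def2-TZVP gives -63.7 kcal/mol; 1.1 kcal/mol apart, outside the margin.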